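Exam question: what barriers do the four rival paths open to `[CH2-]/[N+](C)=C\C(C)=O` and `C=COC(=O)OC` have, and how do their transition states compare?

All four paths share one kind of change, of which `C/[N+:1]([CH2-:5])=[CH:3]/[C:8](C)=O.COC(=O)O[CH:7]=[CH2:10]>>COC(=O)O[C@H:7]1[CH2:5][N:1](C)[C@H:3]([C:8](C)=O)[CH2:10]1` is an example. The dipole has N1 as its middle atom and C3 and C5 as its ends; C3 carries the acetyl group, and C5 is a methylene end. The alkene has C7, which carries the methoxycarbonyloxy group, and the methylene end C10. In each path two new bonds form, each joining an end of the dipole to an alkene carbon, while C10-C7 and N1-C3 each drop to a single bond. Each product is a five-membered ring with one nitrogen in it.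

The fork comes at two points. One is the pairing of the carbons. On the two substituted carbons apart paths, C3-C10 and C5-C7 form, and C10 stands between C3 and C7 in the ring. On the two substituted carbons bonded paths, C3-C7 and C5-C10 form, and C3 and C7 are neighbours in the ring. The other point is the shape of the transition state: each pairing comes as endo, with the methoxycarbonyloxy group pointing to the side of the dipole's middle atom, and as exo, with that group pointing away from it. Four products stand at the end. The endo substituted carbons apart path gives `COC(=O)O[C@@H]1C[C@@H](C(C)=O)N(C)C1`, the endo substituted carbons bonded path gives `COC(=O)O[C@@H]1CCN(C)[C@H]1C(C)=O`, the exo substituted carbons bonded path gives `COC(=O)O[C@H]1CCN(C)[C@H]1C(C)=O`, and the exo substituted carbons apart path gives `COC(=O)O[C@H]1C[C@@H](C(C)=O)N(C)C1`.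

Three questions stay open. How far has each new bond come at its transition state? How high is each barrier, counted from the same separated molecules? What else sets the four transition states apart?

The charges are IAO charges and the bond orders are of Wiberg's kind, in the IAO basis, at B3LYP-D3(BJ)/def2-SVP. Take the endo shape to begin with: C3-C10 has made 26% of its change in bond order at the transition state of the endo substituted carbons apart path, and C5-C7 has made 37% of its change in bond order. With the other pairing, C3-C7 has made 24% of its change in bond order at the transition state of the endo substituted carbons bonded path, and C5-C10 has made 37% of its change in bond order. Under the exo shape, C3-C7 has made 21% of its change in bond order at the transition state of the exo substituted carbons bonded path, and C5-C10 has made 44% of its change in bond order. For the remaining path, C3-C10 has made 27% of its change in bond order at the transition state of the exo substituted carbons apart path, and C5-C7 has made 36% of its change in bond order.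

Now the barriers. Energies are given in electronic energy at ωB97M-V/def2-TZVP//B3LYP-D3(BJ)/def2-SVP in the gas phase and a barrier is counted from the separated molecules, unless something else is named. In the same sequence, the calculation gives a barrier on the endo substituted carbons apart path of 4.9 kcal/mol in electronic energy above the separated molecules at ωB97M-V/def2-TZVP//B3LYP-D3(BJ)/def2-SVP in the gas phase. The next path has a barrier on the endo substituted carbons bonded path of 3.0 kcal/mol in electronic energy above the separated molecules at ωB97M-V/def2-TZVP//B3LYP-D3(BJ)/def2-SVP in the gas phase. Then comes a barrier on the exo substituted carbons bonded path of 6.0 kcal/mol in electronic energy above the separated molecules at ωB97M-V/def2-TZVP//B3LYP-D3(BJ)/def2-SVP in the gas phase. The remaining path shows a barrier on the exo substituted carbons apart path of 5.9 kcal/mol in electronic energy above the separated molecules at ωB97M-V/def2-TZVP//B3LYP-D3(BJ)/def2-SVP in the gas phase.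

Now the verdict on the endo pair. The endo substituted carbons bonded path is favoured over the endo substituted carbons apart path, of the paths computed: going from the endo substituted carbons apart path to the endo substituted carbons bonded path lowers the barrier in electronic energy above the separated molecules at ωB97M-V/def2-TZVP//B3LYP-D3(BJ)/def2-SVP in the gas phase by 1.9 kcal/mol, from 4.9 kcal/mol to 3.0 kcal/mol. Across all four, the lowest barrier in electronic energy above the separated molecules at ωB97M-V/def2-TZVP//B3LYP-D3(BJ)/def2-SVP in the gas phase in the series is 3.0 kcal/mol, on the endo substituted carbons bonded path. The computed spread is a range of 3.0 kcal/mol between the lowest and the highest value of the barrier in electronic energy above the separated molecules at ωB97M-V/def2-TZVP//B3LYP-D3(BJ)/def2-SVP in the gas phase in the series. From the exo side, going from the exo substituted carbons bonded path to the endo substituted carbons bonded path lowers the barrier in electronic energy above the separated molecules at ωB97M-V/def2-TZVP//B3LYP-D3(BJ)/def2-SVP in the gas phase by 3.0 kcal/mol, from 6.0 kcal/mol to 3.0 kcal/mol. Likewise, going from the exo substituted carbons apart path to the endo substituted carbons bonded path lowers the barrier in electronic energy above the separated molecules at ωB97M-V/def2-TZVP//B3LYP-D3(BJ)/def2-SVP in the gas phase by 2.9 kcal/mol, from 5.9 kcal/mol to 3.0 kcal/mol. Within the exo pair, the barrier in electronic energy above the separated molecules at ωB97M-V/def2-TZVP//B3LYP-D3(BJ)/def2-SVP in the gas phase on the exo substituted carbons bonded path, 6.0 kcal/mol, and that on the exo substituted carbons apart path, 5.9 kcal/mol, are about the same.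

What sets the transition states apart? Among the new bonds, C5-C10 is further along than C3-C7 at the transition state of the exo substituted carbons bonded path. As for the position on the path, the transition state is early in all four paths.

And the alkene carbons at the transition states? The computed charges begin with a charge of 0.02 e on C7 at the transition state of the endo substituted carbons apart path and a charge of -0.33 e on C10. Then stand a charge of 0.02 e on C7 at the transition state of the endo substituted carbons bonded path and a charge of -0.33 e on C10. Next come a charge of 0.04 e on C7 at the transition state of the exo substituted carbons bonded path and a charge of -0.32 e on C10. The remaining path has a charge of 0.02 e on C7 at the transition state of the exo substituted carbons apart path and a charge of -0.32 e on C10.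

Finally, the endo pair comes to a barrier on the endo substituted carbons apart path of 0.7 kcal/mol in electronic energy above the separated molecules at B3LYP-D3(BJ)/def2-SVP in the gas phase and a barrier on the endo substituted carbons bonded path of -2.0 kcal/mol in electronic energy above the separated molecules at B3LYP-D3(BJ)/def2-SVP in the gas phase. The exo pair comes to a barrier on the exo substituted carbons bonded path of -1.2 kcal/mol in electronic energy above the separated molecules at B3LYP-D3(BJ)/def2-SVP in the gas phase and a barrier on the exo substituted carbons apart path of 2.0 kcal/mol in electronic energy above the separated molecules at B3LYP-D3(BJ)/def2-SVP in the gas phase.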